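I start with what is drawn. The open chain is `C=[C:8]=[C:2](C)/[C:9](C)=[N:6]/C`. N6 carries a methyl group and is double-bonded to C9. C9 carries a methyl group and is joined to C2. C2 carries a methyl group too, and it is one end of an allene. C8 is the middle carbon of that allene, and its other neighbour is a methylene end.

The product is `C=[C:8]1[N:6](C)[C:9](C)=[C:2]1C`. I count the ring: N6, C9, C2, C8, four atoms. The methylene end stays outside the ring, still double-bonded to C8.

Now the bonds. N6-C8 forms. C2-C8 drops to a single bond. C9-C2 rises to a double bond. C9-N6 drops to a single bond. One new bond, three shifted ones, nothing cut.

What would one expect from the drawing alone? The forecaster reasoned that only one bond forms while the double bonds merely rearrange, so the path should run in one continuous stage through one transition state. The forecaster argued that the allene carbon should make the closure easier than that of a plain diene. It reasoned that closing a four-membered ring and twisting a conjugated chain should still be costly, so the barrier was expected to sit at the height that it named. The forecaster thought that the cost of the ring should build as the new bond shortens, and it guessed a central transition state.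

I need conventions now. On energies: unless something else is named, an energy here is an electronic energy at B3LYP-D3(BJ)/def2-SVP in the gas phase, and a barrier is counted from the minimum at the reactant end of the path. On the electronic measures: the charges are IAO charges and the bond orders are of Wiberg's kind, in the IAO basis.

I walk the path and watch the gap between nitrogen and the allene carbon. At the start of the stretch I look at where these two atoms stand: 2% into the stretch of the path in which the bonds change, the electronic energy at B3LYP-D3(BJ)/def2-SVP in the gas phase stands at 16.2 kcal/mol above the minimum at the reactant end of the path; N6-C8 is 2.35 Å long (bond order 0.12).

Next question: where is the top? The calculation gives a 28.0 kcal/mol barrier in electronic energy above the minimum at the reactant end of the path at B3LYP-D3(BJ)/def2-SVP in the gas phase. Beside it stands a 30.6 kcal/mol barrier in electronic energy above the minimum at the reactant end of the path at ωB97M-V/def2-TZVP//B3LYP-D3(BJ)/def2-SVP in the gas phase. On the height: the blind forecast of 30.0 kcal/mol for the barrier in electronic energy above the minimum at the reactant end of the path at B3LYP-D3(BJ)/def2-SVP in the gas phase came out 2.0 kcal/mol too high, which counts as a hit.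

Where on the path does the top lie? The transition state comes at 45% of the stretch of the path in which the bonds change. How far is the new bond by then? N6-C8 is half changed at 47% of that stretch. On the position: the blind forecast that the transition state would be central holds: judged by how far the bond changes have come, the transition state is central.

Now the product end. I look at the same pair of atoms again, now as ring neighbours: 99% into the stretch of the path in which the bonds change, the electronic energy at B3LYP-D3(BJ)/def2-SVP in the gas phase stands at 8.0 kcal/mol above the minimum at the reactant end of the path; N6-C8 is 1.53 Å long (bond order 0.95).

One question is left: does the change come in one go or in parts? On the shape of the path: the blind forecast that the path would run in one stage holds: along the path the bonds change in one stage.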